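`C[n:9]1[n:6][n:4][c:5](-c2ccccc2C=O)[n:1]1>>C[N-:9][N+:1]#[C:5]c1ccccc1C=O.[N:6]#[N:4]`

`C[n:9]1[n:6][n:4][c:5](-c2ccccc2-c2ccccc2)[n:1]1>>C[N-:9][N+:1]#[C:5]c1ccccc1-c1ccccc1.[N:6]#[N:4]`

Taken from left to right as drawn, the one reaction is a loss of dinitrogen from a 2-substituted tetrazole to a nitrile imine and so is the other.

The formyl member, drawn first, and the phenyl member, drawn second, share the same reacting core: a five-membered ring of C5 and the four nitrogen atoms N1, N4, N6 and N9, with a methyl group on N9 and a benzene ring on C5. The left-hand side of each reaction is this tetrazole, one molecule; the right-hand side is two molecules, the nitrile imine and dinitrogen. C5-N4 breaks and N9-N6 breaks, and with these two bonds gone the five-membered ring is open. N4 and N6 make up the dinitrogen molecule, and C5, N1 and N9 form the open chain of the nitrile imine. The right-hand side has two triple bonds that the left-hand side lacks, N6-N4 and C5-N1, and it carries formal charges, positive on N1 and negative on N9. Every pair of atoms bonded on the right-hand side is already bonded on the left-hand side. The one group that is changed is a substituent on the benzene ring: a formyl group in the formyl member, a phenyl group in the phenyl member. On both sides of each reaction it stands on the ring carbon adjacent to the carbon bonded to C5. It therefore sits on no atom whose bonds change and next to no such atom: three bonds separate its own first atom from C5.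

A reaction energy is, for both members, the difference between the separate, relaxed molecules of the two sides, left-hand side subtracted from right-hand side; in the solvent model no structure is relaxed again: reactants and products stand as optimised in the gas phase; reaction energies are ranked with their signs, the more negative being the lower, and not ranked at 1.0 kcal/mol or less apart; the level B3LYP-D3(BJ)/def2-SVP and electronic energy are common to the four reaction energies.

For the reaction energy in the gas phase the calculation returns 22.6 kcal/mol for the formyl member and 23.1 kcal/mol for the phenyl member, 0.5 kcal/mol from each other: no lower member is named.

In a conductor-like polarizable continuum model of acetonitrile the formyl member shows a reaction energy of 24.5 kcal/mol, the phenyl member one of 26.4 kcal/mol: the formyl member is lower in reaction energy by 1.9 kcal/mol.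

The difference, the phenyl member's reaction energy less the formyl member's, is itself a reaction energy: that of a formal exchange, the phenyl member's reaction run forwards and the formyl member's run backwards.

From the gas phase to the conductor-like model of acetonitrile, +1.9 kcal/mol is the shift of the formyl member's reaction energy and +3.3 kcal/mol that of the phenyl member's; that takes the difference from +0.5 kcal/mol to +1.9 kcal/mol: a change of 1.4 kcal/mol.

In this class, where 46 pairs of 46 reactions are counted, a reaction energy shifts by 2.2 kcal/mol in the median, a difference by 0.6 kcal/mol (sizes only); eight in ten differences change by 1.6 kcal/mol at most; for the 29 pairs that can be ranked in the gas phase, the ranking in the conductor-like model of acetonitrile is the same in 23, reversed in none and too close to call in 6; this pair was itself counted.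

If a further pair from the class is to be judged, take the difference in the conductor-like model of acetonitrile to be its value in the gas phase: within 1.6 kcal/mol of that value eight times out of ten; the ranking is kept in 23 of 29 ranked pairs; for a single reaction energy the median shift is 2.2 kcal/mol, two times the difference's 0.6 kcal/mol or more; agreement between the two settings is counted; the accuracy of the continuum model is a separate matter.

For this pair the rule is off by 1.4 kcal/mol, a miss within the 1.6 kcal/mol that covers eight pairs in ten; no ranking can be given in the gas phase; in the conductor-like model of acetonitrile the formyl member is the lower.

How often such an estimate holds was counted on some computed cases of the class; for further cases it may hold less often.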